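Bond making and bond breaking define this step: `[Rh+2:4]<-1<-2<-3<-4([O:1]C(C)=[O:2])(<-[n:3]5c(cc6nn(-c7ccccc7)cc6c5C)-c5csc[cH:5]5)<-[c]5([c]4(C)[c]3(C)[c]1([c-]52C)C)C>>[Rh+2:4]1<-2<-3<-4<-5(<-[O:1]=C([OH:2])C)(<-[n:3]6c(-c7csc[c:5]71)cc1c(cn(n1)-c1ccccc1)c6C)<-[c]1([c]5(C)[c]4([c]3([c-]21C)C)C)C`. By the drawing, Rh4-C5 and H5-O2 form, and C5-H5 breaks. As drawn, the step is a metalation of an aromatic carbon by rhodium, with the proton passed to a bound carboxylate. The ligands of Rh4 at the start include pentamethylcyclopentadienyl and acetate. The acetate sits on the metal through O1, and its other oxygen, O2, stands free. The pyridine nitrogen N3 also sits on Rh4, and the thiophene on the neighbouring ring carbon carries C5. At the end, a five-membered ring runs through Rh4, N3, two carbons and C5, and acetic acid remains on the metal through O1. The origin of the geometries and energies is a neural network potential named OrbMol v2. At the start C5 is within reach of Rh4, a contact that is not drawn.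

The forecaster, given the structures, the kind of step and a remark on the starting form, and no number, reasoned that the arene already leaned on the metal, with the acetate held through one oxygen and O2 facing H5, so most of the cost of opening the carboxylate and bringing the arene up had been paid and only the transfer remained. The electron-rich ring, it judged, kept the cationic metal soft, yet left rhodium electrophilic enough to polarise the bond between C5 and H5, while the pyridine nitrogen fixed the thiophene in a tight five-membered chelate and left little to reorganise. With an electron-rich thiophene carbon, a fairly acidic hydrogen and a good internal base in O2, reached through a six-membered arrangement, it looked for a small barrier, lower than for a plain benzene ring, and counted the wider exterior angles of the thiophene as a minor cost. It then weighed the strong metal-to-aryl bond and the new oxygen-hydrogen bond of the product against the lost attraction between carboxylate and cation, and settled on a moderately downhill step. It placed the saddle point slightly early to central, with the distance from Rh4 to C5 already a little above its final value, the bond between C5 and H5 clearly stretched, and H5 leaning toward O2.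

OrbMol v2 approximates ωB97M-V/def2-TZVPD; a small network trained at that level on like steps corrected its electronic energies. The whole carries one positive charge overall, with no counterion. Barriers start from the starting form, in gas-phase electronic energy. The step costs a climb of 5.8 kcal/mol to the saddle point. The path was followed from a single initial conformer. For the barrier the guess stood at 7.0 kcal/mol, 1.2 kcal/mol too high. Opening the carboxylate chelate comes before this step and is not in the barrier. Zero-point energy is left out of the electronic energies, while a hydrogen moves in this step. The end lies 8.6 kcal/mol below the start. The guess for end minus start, -6.0 kcal/mol, ended up 2.6 kcal/mol too high.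

The geometry follows the same order, beginning with the contact between metal and carbon. Rh4-C5 is 2.52 Å at the start, 2.20 Å at the saddle and 2.03 Å at the end. The forecast of 2.16 Å for Rh4-C5 at the transition state proved 0.04 Å too short. The moving hydrogen comes next. C5-H5 is 1.09 Å at the start and 1.31 Å at the transition state. The guess for C5-H5 in the transition state, 1.33 Å, was 0.02 Å too long. At the transition state H5-O2 is 1.33 Å, at the end 0.99 Å. The angle C5-H5-O2 is 170° at the transition state. The oxygen that stays on the metal completes the picture. At the transition state Rh4-O1 comes to 2.11 Å; it is 2.06 Å at the start and 2.18 Å at the end. At the saddle point the angle O1-Rh4-C5 comes to 99°. The angle N3-Rh4-C5 is 78° at the transition state and 79° at the end. Only this step of the cycle was computed.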